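Fluorine sits on one end of the diene, and a chlorine and a methyl ester group share one carbon of the alkene, as the drawn reaction shows: `F/[CH:2]=[CH:7]/[CH:4]=[CH2:9].COC(=O)[C:5](Cl)=[CH2:6]>>COC(=O)[C@@:5]1(Cl)[CH2:9][CH:4]=[CH:7][C@@H:2](F)[CH2:6]1`. As drawn, from left to right, this step is a Diels-Alder reaction. The diene `[CH2:9]=[CH:4]/[CH:7]=[CH:2]/F` runs C2, C7, C4, C9, with one double bond between C2 and C7 and another between C4 and C9. C2 is one terminus and carries the fluorine and one hydrogen; C9 is the other terminus, a bare methylene end. The inner carbons C7 and C4 each carry one hydrogen, and the fluorine and C4 stand trans across the double bond between C2 and C7. The dienophile `[CH2:6]=[C:5](Cl)C(=O)OC` has its double bond between C5 and C6. C5 carries the chlorine and the ester group, whose carbonyl carbon is joined straight to C5; C6 is a bare methylene end. Two new carbon-carbon bonds are needed: C9-C5 forms between the methylene end of the diene and the carbon with chlorine and ester, and C2-C6 forms between the fluorine-bearing end and the methylene end of the dienophile. C4-C7 rises to a double bond, while C9-C4, C7-C2 and C5-C6 each drop to a single bond. At the saddle point the six reacting atoms form a ring, the approach is endo and the diene is s-cis. The product `COC(=O)[C@@:5]1(Cl)[CH2:9][CH:4]=[CH:7][C@@H:2](F)[CH2:6]1` is a cyclohexene whose one double bond lies between C4 and C7. C5 is now a ring carbon bearing chlorine and the ester, C2 a ring carbon bearing fluorine and hydrogen, and both are drawn as defined stereocentres. Electronic energies in the gas phase, barriers from the separated molecules; both levels on geometries from B3LYP-D3(BJ)/def2-SVP. The barrier of this step: 10.2 kcal/mol at B3LYP-D3(BJ)/def2-SVP; 14.7 kcal/mol at B3LYP-D3(BJ)/def2-TZVP; the move, +4.5 kcal/mol. Its class, 3,831 steps computed alike, has a median of +4.1 kcal/mol for that change, with eight of ten from +3.3 kcal/mol to +5.1 kcal/mol: this step lies inside that span. In eight of ten or more of these steps the class's median, added to the barrier at B3LYP-D3(BJ)/def2-SVP, gave the barrier at B3LYP-D3(BJ)/def2-TZVP to within 1.0 kcal/mol: on a next step of the class computed alike allow for that much. For this step the sum is 14.3 kcal/mol and the barrier at B3LYP-D3(BJ)/def2-TZVP 14.7 kcal/mol: 0.4 kcal/mol apart, within the allowance.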